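`CC[C:6](=[O:8])/[CH:4]=[C:7](/C)[O:2][C:5](=O)c1ccccc1Cl`

In both reactants C5 is the carbonyl carbon of an aroyl group and is bonded to O2, which sits on C7. C7 is joined by a double bond to C4, and C4 is joined to C6, the ketone carbon that bears O8. The step, drawn for the 2-chlorophenyl member, is `CC[C:6](=[O:8])/[CH:4]=[C:7](/C)[O:2][C:5](=O)c1ccccc1Cl>>CC/[C:6]([O:8][C:5](=O)c1ccccc1Cl)=[CH:4]/[C:7](C)=[O:2]`. The aroyl group moves from O2 to O8: O8-C5 forms and O2-C5 breaks, while C6-C4 and O2-C7 rise to double bonds and C4-C7 and C6-O8 drop to single bonds. C5 is the atom at which one bond forms and one breaks. The varied group stands directly on it: 2-chlorophenyl in `CC[C:6](=[O:8])/[CH:4]=[C:7](/C)[O:2][C:5](=O)c1ccccc1Cl`, 4-chlorophenyl in `CC[C:6](=[O:8])/[CH:4]=[C:7](/C)[O:2][C:5](=O)c1ccc(Cl)cc1`. In the 2-chlorophenyl group the chlorine sits on the ring carbon next to the one bearing C5; in the 4-chlorophenyl group it sits on the ring carbon opposite.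

The forecaster reasoned that the chlorine of the 2-chlorophenyl group would pull on C5 from close range. It reasoned that the same chlorine would twist the ring partly out of conjugation with the ester carbonyl in the reactant. The para chlorine was thought to have a weak net effect on C5. The forecaster concluded that the 2-chlorophenyl member would have the lower barrier. It guessed a size for that gap as well.

Energies are given in electronic energy at ωB97M-V/def2-TZVP//B3LYP-D3(BJ)/def2-SVP in the gas phase, unless something else is named, and a barrier is counted from the reactant at its lowest located minimum. The blind forecast that the 2-chlorophenyl member would have the lower barrier holds: the barrier in electronic energy above the reactant at its lowest located minimum at ωB97M-V/def2-TZVP//B3LYP-D3(BJ)/def2-SVP in the gas phase for the 2-chlorophenyl member, 12.6 kcal/mol, is lower than that for the 4-chlorophenyl member, 16.2 kcal/mol. In the calculation, the barrier in electronic energy above the reactant at its lowest located minimum at ωB97M-V/def2-TZVP//B3LYP-D3(BJ)/def2-SVP in the gas phase of the 2-chlorophenyl member lies 3.6 kcal/mol below that of the 4-chlorophenyl member. As for the size of this gap, the blind forecast of 1.5 kcal/mol for the gap by which the 2-chlorophenyl member would lie below the other, both barriers taken in electronic energy above the reactant at its lowest located minimum at ωB97M-V/def2-TZVP//B3LYP-D3(BJ)/def2-SVP in the gas phase, came out 2.1 kcal/mol too small.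

Now the transition states. By bond order is meant the Wiberg bond order in the IAO basis, by charge the IAO charge, at B3LYP-D3(BJ)/def2-SVP. The varied group stands on C5. The bonds to ask about are O8-C5 and O2-C5. In the optimised structures, at the transition state of the 4-chlorophenyl member, O8-C5 and O2-C5 are about equally far along. Across the pair, the two members are about the same in the mean share of their change in bond order that the two forming and breaking bonds have made and the charge on C5, all at the transition state. How evenly do these two bonds change in each member? The synchronicity at the transition state of the 4-chlorophenyl member, 1.00, is larger than that at the transition state of the 2-chlorophenyl member, 0.92.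

The two oxygens bound to C5 at the saddle point come next. The 2-chlorophenyl member has O8 with a charge of -0.36 e at the transition state of the 2-chlorophenyl member and O2 with a charge of -0.36 e. The 4-chlorophenyl member has O8 with a charge of -0.38 e at the transition state of the 4-chlorophenyl member and O2 with a charge of -0.38 e. Along the path, the transition state is central in both members.

Each step ends at an isomer of its reactant, and for the energy of that end point, the reaction energy in electronic energy between the separate, relaxed molecules of the two sides at ωB97M-V/def2-TZVP//B3LYP-D3(BJ)/def2-SVP in the gas phase for the 4-chlorophenyl member, 0.4 kcal/mol, and that for the 2-chlorophenyl member, 0.4 kcal/mol, are about the same. A second pair of barriers remains: the barrier in electronic energy above the reactant at its lowest located minimum at B3LYP-D3(BJ)/def2-SVP in the gas phase for the 4-chlorophenyl member, 15.4 kcal/mol, is higher than that for the 2-chlorophenyl member, 12.1 kcal/mol.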